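Which bonds have to be made and broken in `Fc1c(F)c(F)c([C:5](=[CH2:9])/[CH:4]=[CH:3]\[CH:1]=[CH:2]/[CH3:6])c(F)c1F>>Fc1c(F)c(F)c(/[C:5]([CH3:9])=[CH:4]/[CH:3]=[CH:1]\[CH:2]=[CH2:6])c(F)c1F`, and what is the barrier of this step?

As drawn, from left to right, this step is a [1,7]-sigmatropic hydrogen shift.

The bond to be made is H6-C9 and the bond to be broken is H6-C6, and these are the only two bonds that form or break. H6 starts on C6 and ends on C9. The reactant is an open chain of seven carbon atoms, running C9, C5, C4, C3, C1, C2, C6, and it is a conjugated triene: the double bonds C5-C9, C3-C4 and C2-C1 are linked by the single bonds C4-C5 and C1-C3, with C6-C2 as a further single bond at the end of the chain. C6 is a methyl group on C2, bearing H6 and two other hydrogens. C9 is a methylene end with two hydrogens. C5, the carbon next to C9, bears no hydrogen; it carries a pentafluorophenyl ring, a six-membered ring with fluorine on all five of its free carbons. C4, C3, C1 and C2 bear one hydrogen each. As drawn, C3-C4 has C5 and C1 cis to one another, and C2-C1 has C3 and C6 cis. Along the chain C5-C9 drops to a single bond, C4-C5 rises to a double bond, C3-C4 drops to a single bond, C1-C3 rises to a double bond, C2-C1 drops to a single bond and C6-C2 rises to a double bond. New in the product are the methyl group at C9, which holds the former H6, the methylene end at C6, and the double bonds C4-C5, C1-C3 and C6-C2; C5 keeps the ring, which stands trans to C3 across C4-C5.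

Both barriers are electronic energies in the gas phase, counted from the reactant at its lowest located minimum, on geometries from B3LYP-D3(BJ)/def2-SVP. This step's barrier reads 19.1 kcal/mol at B3LYP-D3(BJ)/def2-SVP and 21.5 kcal/mol at B3LYP-D3(BJ)/def2-TZVP, a move by +2.4 kcal/mol. The 151 steps of its class computed alike show +2.1 kcal/mol in the median for that change, eight of ten between +1.8 kcal/mol and +2.7 kcal/mol: this step lies inside that span. For a next step of this class computed alike: add the class's median to the barrier at B3LYP-D3(BJ)/def2-SVP and allow for 0.6 kcal/mol: so near the sum came to the barrier at B3LYP-D3(BJ)/def2-TZVP in eight of ten or more of these steps. On this step itself 19.1 kcal/mol with the median added gives 21.2 kcal/mol, 0.3 kcal/mol from the 21.5 kcal/mol at B3LYP-D3(BJ)/def2-TZVP: within that allowance.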